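The forecaster could see the structures, the bonds that change and what was asked; it could see no energy, no length and no bond order.

The step as drawn is `[CH:2]#[N+:8][NH-:6].Fc1cc(F)cc([C:1]#[CH:3])c1>>Fc1cc(F)cc(-[c:1]2[nH:6][n:8][cH:2][cH:3]2)c1`. As drawn, from left to right, this step is a 1,3-dipolar cycloaddition of a nitrile imine to an alkyne. Partner A is `[CH:2]#[N+:8][NH-:6]`, which bears C2, N6 and N8, and partner B is `[CH:3]#[C:1]c1cc(F)cc(F)c1`, which bears C1 and C3.

What can be read from the structures alone? Partner A is a chain of three heavy atoms, with N8 in the middle, C2 at one end and N6 at the other. Partner B has a terminal alkyne, with C3 at the end of the triple bond and C1 joined to a benzene ring that carries two fluorine atoms. C2-C3 forms and N6-C1 forms, so a five-membered ring closes, made of C1, N6, N8, C2 and C3, with the fluorinated ring on C1 and a hydrogen on N6.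

What would somebody reason from this much? The forecaster reasoned that two pi bonds traded for two sigma bonds should release a great deal of energy. The forecaster concluded that the transition state should be early, with both forming bonds still long. It reasoned that the contact between C2 and C3 should be the dominant one, and that N6 should stay further from C1, the carbon bearing the ring. The forecaster thought that partner A should react readily, and that the fluorinated ring should pull electron density from the alkyne and so lower the barrier. It reasoned that the conjugation of that ring with the alkyne should be partly given up on the way up, which should keep the barrier from vanishing. The forecaster guessed one figure for the barrier and one length for each forming bond.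

Now to the calculation. How many barriers lie between the two sides? The path has a single stage, and the saddle point shows a single imaginary frequency of 394i cm-1. Which bond carries that motion? C2-C3 makes up 74% of the stretching of the two forming bonds in the imaginary mode, and N6-C1 makes up 26% of the stretching of the two forming bonds in the imaginary mode.

How far apart do the reacting atoms stand at that point? The optimised structure has C2-C3 at 2.31 Å at the transition state. The forecast of 2.25 Å for C2-C3 proved 0.06 Å too short, which counts as a hit. For the pair N6 and C1, the same structure has N6-C1 at 2.49 Å. The forecast of 2.50 Å for N6-C1 proved 0.01 Å too long, which counts as a hit. Those lengths need a yardstick. The calculation offers C2-C3 at 1.41 Å at the product end of the path and N6-C1 at 1.37 Å.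

What do bond orders add to the lengths? Charges are IAO charges and bond orders are Wiberg bond orders in the IAO basis, at B3LYP-D3(BJ)/def2-SVP. The new contacts show a bond order of 0.24 for C2-C3 at the transition state and a bond order of 0.16 for N6-C1. Inside the partners, the calculation finds a bond order of 1.51 for N8-N6, a bond order of 2.14 for C2-N8 and a bond order of 2.59 for C3-C1. How much of the journey has been covered? C2-C3 has covered 18% of the way to its product bond order, and N6-C1 has covered 13% of the way to its product bond order. On average the two forming bonds stand at 15% of their change in bond order. The blind forecast that the transition state would be early holds: this is an early transition state.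

Which pairing of filled and empty orbitals lies closer? The gap from the HOMO of partner B to the LUMO of partner A at B3LYP-D3(BJ)/def2-SVP, 6.3 eV, is larger than the gap from the HOMO of partner A to the LUMO of partner B at B3LYP-D3(BJ)/def2-SVP, 5.0 eV. Which way has charge moved by the saddle point? Partner A has given up 0.07 e of charge at the transition state, and partner B has taken up 0.07 e of charge at the transition state.

That leaves the question of cost. For the energies, the setting, unless another is named: electronic energy, ωB97M-V/def2-TZVP//B3LYP-D3(BJ)/def2-SVP, the gas phase, with a barrier measured from the separated molecules. How much does the whole step release? The calculation gives a -111.9 kcal/mol reaction energy at ωB97M-V/def2-TZVP//B3LYP-D3(BJ)/def2-SVP in the gas phase, in electronic energy, between the separate, relaxed molecules of the two sides. Each partner has to change shape on the way to the saddle point, and that has a price. The electronic distortion energy of partner B at B3LYP-D3(BJ)/def2-SVP in the gas phase, 6.0 kcal/mol, is smaller than that of partner A, 9.2 kcal/mol. Set against the interaction of the partners, the 9.2 kcal/mol of electronic energy to distort partner A, the 6.0 kcal/mol of electronic energy to distort partner B and the electronic interaction energy of -10.4 kcal/mol between them add up to the barrier of 4.8 kcal/mol in electronic energy above the separated molecules at B3LYP-D3(BJ)/def2-SVP in the gas phase.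

What does a surrounding medium do to that figure? Going from the gas phase to a conductor-like polarizable continuum model of acetonitrile at B3LYP-D3(BJ)/def2-SVP, in electronic energy, raises the barrier, counted from the separated molecules, by 2.3 kcal/mol. With a different continuum treatment, going from the gas phase to the SMD (solvation model based on density) continuum model of acetonitrile at B3LYP-D3(BJ)/def2-SVP, in electronic energy, raises the barrier, counted from the separated molecules, by 1.3 kcal/mol.

The last question is the height of the barrier itself, and a sceptic asks how much it depends on the method. One set of structures, the saddle point and the minima on both sides as optimised at B3LYP-D3(BJ)/def2-SVP, gives a barrier in electronic energy above the separated molecules in the gas phase of 4.8 kcal/mol at B3LYP-D3(BJ)/def2-SVP, 8.9 kcal/mol at B3LYP/6-31G(d), 7.1 kcal/mol at B3LYP-D3(BJ)/def2-TZVP, 6.2 kcal/mol at M06-2X/6-31G(d) and 8.0 kcal/mol at ωB97M-V/def2-TZVP. The blind forecast of 10.0 kcal/mol for the barrier in electronic energy above the separated molecules at ωB97M-V/def2-TZVP//B3LYP-D3(BJ)/def2-SVP in the gas phase proved 2.0 kcal/mol too high, which counts as a hit.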